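On seeing `CC[N:8]=[N+:1]=[N-:3].C/[CH:7]=[CH:4]\[N+](=O)[O-]>>CC[N:8]1[N:1]=[N:3][C@@H:7](C)[C@H:4]1[N+](=O)[O-]`, the forecaster thought that the three-nitrogen chain would add across the carbon-carbon double bond in one transition state. The step drawn here, read from left to right, is a 1,3-dipolar cycloaddition of an azide to an alkene. Partner A is `CC[N:8]=[N+:1]=[N-:3]`, which bears N1, N3 and N8, and partner B is `C/[CH:7]=[CH:4]\[N+](=O)[O-]`, which bears C4 and C7.

What can be read off the drawing alone? N8 carries the ethyl group, C4 the nitro group and C7 the methyl group. Two bonds form, N8-C4 and N3-C7, and they close a ring of five atoms: N8, N1, N3, C7 and C4. N8-N1 drops to a single bond, and so does C4-C7.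

What should that mean for the two new bonds? The forecaster reasoned that the nitro group would pull electron density from the alkene and leave C7 as the electrophilic end. It mistook N3 for the nucleophilic end of the chain, which in an azide is the substituted nitrogen, N8, and so reasoned that N3-C7 should be the shorter forming bond. The forecaster expected N8-C4 to be noticeably longer. What would the climb have to pay for? The forecaster judged that neither partner should be especially reactive. It argued that two molecules becoming one would lose translational and rotational freedom, and that this loss would add a penalty in free energy. The forecaster pictured a central transition state between the reactants and the ring.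

Each of those claims needs a number, so the calculation comes next. Is there an intermediate on the way to the ring? The path runs in one stage, and the transition state has a single imaginary frequency of 411i cm-1.

How long are the two new bonds at that point? The optimised structure has an N3-C7 distance of 2.02 Å at the transition state. The forecast of 2.08 Å for N3-C7 was 0.06 Å too long, which counts as a hit. The other new bond stands at an N8-C4 distance of 2.12 Å. The forecast of 2.35 Å for N8-C4 was 0.23 Å too long.

Lengths alone leave open how much bonding exists at those distances. Charges are IAO charges and bond orders are Wiberg bond orders in the IAO basis, at B3LYP-D3(BJ)/def2-SVP. The two new bonds carry a bond order of 0.43 for N3-C7 at the transition state and a bond order of 0.34 for N8-C4. What of the bonds already present in the partners? The same structure has a bond order of 1.46 for N8-N1, a bond order of 1.42 for C4-C7 and a bond order of 2.04 for N1-N3. How far has each new bond travelled? N3-C7 has covered 44% of the way to its product bond order, and N8-C4 has covered 32% of the way to its product bond order. The two forming bonds have made 38% of their change in bond order on average. The blind forecast that the transition state would be central does not hold: this is an early transition state.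

Which way do the electrons go? The frontier orbitals come first: the gap from the HOMO of partner A to the LUMO of partner B at B3LYP-D3(BJ)/def2-SVP, 4.5 eV, is smaller than the gap from the HOMO of partner B to the LUMO of partner A at B3LYP-D3(BJ)/def2-SVP, 7.2 eV. The charge count at the saddle point then answers directly: partner A has given up 0.04 e of charge at the transition state, and partner B has taken up 0.04 e of charge at the transition state.

The energy remains, and its terms must be fixed before any figure means anything. Unless something else is named, an energy here is a free energy (harmonic, 1 atm) at ωB97M-V/def2-TZVP on geometries from B3LYP-D3(BJ)/def2-SVP in the gas phase and a barrier is counted from the separated molecules. What does it cost to deform each partner? The electronic distortion energy of partner B at B3LYP-D3(BJ)/def2-SVP in the gas phase, 9.7 kcal/mol, is smaller than that of partner A, 24.3 kcal/mol. The two deformed partners then meet with an electronic interaction energy of -23.2 kcal/mol between the two distorted partners at the transition state at B3LYP-D3(BJ)/def2-SVP in the gas phase. The 24.3 kcal/mol of electronic energy to distort partner A, the 9.7 kcal/mol of electronic energy to distort partner B and the electronic interaction energy of -23.2 kcal/mol between them add up to the barrier of 10.8 kcal/mol in electronic energy above the separated molecules at B3LYP-D3(BJ)/def2-SVP in the gas phase.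

Where does the path end? The ring product stands at a -17.4 kcal/mol reaction energy between the separate, relaxed molecules of the two sides, in free energy (harmonic, 1 atm) at ωB97M-V/def2-TZVP//B3LYP-D3(BJ)/def2-SVP in the gas phase.

How high is the climb in free energy, and how much does the figure depend on the method? Level after level on the same structures (the saddle point and the minima on both sides, from B3LYP-D3(BJ)/def2-SVP), the barrier in free energy (harmonic, 1 atm) above the separated molecules in the gas phase reads 26.0 kcal/mol at B3LYP-D3(BJ)/def2-SVP, 33.3 kcal/mol at B3LYP/6-31G(d), 25.4 kcal/mol at B3LYP-D3(BJ)/6-31G(d), 28.8 kcal/mol at M06-2X/6-31G(d) and 32.8 kcal/mol at ωB97M-V/def2-TZVP. The blind forecast of 29.0 kcal/mol for the barrier in free energy (harmonic, 1 atm) above the separated molecules at ωB97M-V/def2-TZVP//B3LYP-D3(BJ)/def2-SVP in the gas phase was 3.8 kcal/mol too low.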